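Read the drawing first: in `Cn1nnc(CC(C)(C)C)n1` a methyl group sits on one ring nitrogen, and a tert-butyl group, held through a methylene link, sits on the ring carbon. The whole change as drawn, with labels on the reacting atoms, is `CC(C)(C)C[c:5]1[n:7][n:8][n:9](C)[n:1]1>>CC(C)(C)C[C:5]#[N+:1][N-:9]C.[N:8]#[N:7]`. As drawn, from left to right, this step is a loss of dinitrogen from a 2,5-disubstituted tetrazole to a nitrile imine.

The reactant is a tetrazole, a ring of five atoms, one carbon and four nitrogens, which run C5, N7, N8, N9, N1 and back to C5. The methyl group stands on N9. The methylene carbon of the side chain stands on C5, and the tert-butyl group stands on that methylene carbon, one atom away from the ring. N1, N7 and N8 carry no substituent. N1 lies between the two substituted ring atoms and is bonded to both C5 and N9. On the other side of the ring, N7 and N8 form the adjacent pair that links C5 to N9.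

Two ring bonds break: C5-N7 and N9-N8. Those two bonds are all that tie the pair N7 and N8 to the rest of the ring, and the ring is gone once both are broken. One molecule gives two. N8-N7 leaves as `N#N`, a triple bond between two atoms that bear nothing else. The other product is `C[N-:9][N+:1]#[C:5]CC(C)(C)C`, an open chain. New in it are the triple bond drawn for C5-N1, a formal positive charge on N1 and a formal negative charge on N9. The methyl group and the side chain keep their places, and no hydrogen moves.

Both barriers count from the reactant at its lowest located minimum, at B3LYP-D3(BJ)/def2-SVP in the gas phase, with geometries and harmonic frequencies of that level; in this class one molecule passes through the saddle point. Added here is the change in zero-point energy, the energy that a molecule's vibrations keep even at absolute zero. A correction of -3.8 kcal/mol leads from 43.6 kcal/mol in electronic energy to 39.8 kcal/mol with zero-point energy. Four in five of 197 counted reactions of the class show a correction from -3.9 kcal/mol to -3.6 kcal/mol, median -3.7 kcal/mol. Among these reactions a correction of -3.7 kcal/mol brought the electronic barrier to the one with zero-point energy, within a margin of 0.2 kcal/mol, in at least four cases in five. Here: 43.6 kcal/mol less 3.7 kcal/mol leaves 39.9 kcal/mol, against 39.8 kcal/mol computed: 0.1 kcal/mol apart, inside the margin.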